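`O=[C:7]=[CH:3]F.COC(OC)[CH:5]=[O:1]>>COC(OC)[C@H:5]1[C@@H:3](F)[C:7](=O)[O:1]1`

`C[CH:3]=[C:7]=O.COC(OC)[CH:5]=[O:1]>>COC(OC)[C@@H:5]1[C@H:3](C)[C:7](=O)[O:1]1`

Each of the two reactions drawn here, read from left to right, is a [2+2] cycloaddition of a ketene with a carbonyl compound to a beta-lactone.

What stays the same in both reactions is the aldehyde `COC([CH:5]=[O:1])OC`, whose carbonyl carbon C5 is double-bonded to O1 and joined to a carbon that carries two methoxy groups and a hydrogen. Also common to both is the frame of the ketene: its central carbon C7 is double-bonded to its own oxygen and to C3, and C3 carries one hydrogen. C3-C5 forms and C7-O1 forms in both members. No bond breaks outright as drawn: C3-C7 drops to a single bond, and C5-O1 drops to a single bond. The one group that is changed stands on C3: the fluoro member has a fluorine atom there, in `O=[C:7]=[CH:3]F`, and the methyl member has a methyl group, in `C[CH:3]=[C:7]=O`. That group sits directly on an atom that gains a bond. Each product is a beta-lactone with a four-membered ring. Its ring runs through O1, C5, C3 and C7; C7 keeps its exocyclic carbonyl oxygen, C5 bears the dimethoxymethyl group, and C3 bears a hydrogen along with the fluorine atom in `COC(OC)[C@@H]1OC(=O)[C@@H]1F` or the methyl group in `COC(OC)[C@H]1OC(=O)[C@H]1C`.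

No structure is optimised anew for either level: the geometries are those of B3LYP-D3(BJ)/def2-SVP; the barriers are given in electronic energy, in the gas phase; which barrier is the lower is said only for gaps over 1.0 kcal/mol; either member's barrier starts from the separated molecules.

At B3LYP-D3(BJ)/def2-SVP the barrier is 6.9 kcal/mol for the fluoro member and 19.4 kcal/mol for the methyl member; the gap is 12.5 kcal/mol, and the lower barrier is the fluoro member's.

At B3LYP-D3(BJ)/def2-TZVP one finds a barrier of 9.8 kcal/mol for the fluoro member and of 22.2 kcal/mol for the methyl member, a gap of 12.4 kcal/mol with the fluoro member as the lower.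

From B3LYP-D3(BJ)/def2-SVP to B3LYP-D3(BJ)/def2-TZVP the fluoro member's barrier moves by +2.9 kcal/mol and the methyl member's by +2.8 kcal/mol: the gap (the methyl member's barrier less the fluoro member's) goes from +12.5 kcal/mol to +12.4 kcal/mol and so moves by 0.1 kcal/mol.

With 461 pairs of 357 reactions of this class counted, barriers move by 2.8 kcal/mol in the median, gaps by 0.4 kcal/mol, each taken without its sign; in eight of ten pairs the gap moves by 0.8 kcal/mol at most; the order that is called at B3LYP-D3(BJ)/def2-SVP, in 338 pairs, stands at B3LYP-D3(BJ)/def2-TZVP in 323, is turned round in none and is too close to call in 15; this pair is one of those counted.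

Turning to a further pair of the class, the gap at B3LYP-D3(BJ)/def2-SVP carries over to B3LYP-D3(BJ)/def2-TZVP as it is, within 0.8 kcal/mol in eight cases of ten; a barrier by itself moves by 2.8 kcal/mol in the median, at least twice as far as a gap (0.4 kcal/mol); none of these numbers says how accurate either level is.

Worked on this pair: a move of 0.1 kcal/mol, within the allowance of 0.8 kcal/mol; the pair's order holds: the fluoro member has the lower barrier at B3LYP-D3(BJ)/def2-SVP and at B3LYP-D3(BJ)/def2-TZVP.

How often such an estimate holds was counted on some computed cases of the class; for further cases it may hold less often.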